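Two bonds have to be made in `C=C[C:4]([CH:2]=[CH2:8])=[O:3].C1C[CH:5]=[CH:7]O1>>C=C[C:4]1=[CH:2][CH2:8][C@H:7]2OCC[C@H:5]2[O:3]1`, C8-C7 and O3-C5, and three double bonds have to give way, C8-C2, C4-O3 and C7-C5. As drawn, from left to right, this step is a hetero-Diels-Alder reaction of a heterodiene with an alkene.

What is the heterodiene? It is the ketone `C=C[C:4](=[O:3])[CH:2]=[CH2:8]`, with a vinyl group on each side of the carbonyl carbon C4. Its four reacting atoms are the carbonyl oxygen O3, the carbonyl carbon C4, the vinyl carbon C2 with its one hydrogen, and the terminal methylene carbon C8. The other vinyl group on C4 stands outside the changes and stays as drawn.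

What is the alkene? It is `[CH:5]1=[CH:7]OCC1`, a five-membered ring of four carbons and one oxygen, with the double bond C7-C5 inside the ring. C7 bears the ring oxygen and one hydrogen; C5 bears a ring methylene group and one hydrogen.

Which end joins which? C8 joins C7, the carbon that bears the ring oxygen, and O3 joins C5, the carbon that bears the ring methylene group. At the transition state the reacting atoms form a ring of six atoms, and its shape is exo.

What becomes of the other bonds? C8-C2 drops to a single bond, C4-O3 drops to a single bond, and C7-C5 drops to a single bond, while C2-C4 rises to a double bond.

What is new in the product? `C=C[C:4]1=[CH:2][CH2:8][C@H:7]2OCC[C@H:5]2[O:3]1` has a new six-membered ring of five carbons and one oxygen, which shares C7-C5 with the five-membered ring of the alkene. In it O3 is an ether oxygen between C4 and C5, C4 bears the vinyl group, and C7 and C5 are stereocentres, each with one hydrogen.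

Geometries from B3LYP-D3(BJ)/def2-SVP; on them electronic energies in the gas phase, barriers from the separated molecules. This step's barrier is 23.9 kcal/mol at B3LYP/def2-SVP and 16.3 kcal/mol at B3LYP-D3(BJ)/def2-SVP: it moves by -7.6 kcal/mol. The 153 steps of its class computed alike show -7.4 kcal/mol in the median for that change, eight of ten between -8.5 kcal/mol and -6.5 kcal/mol: this step lies inside that span. In eight of ten or more of these steps the class's median, added to the barrier at B3LYP/def2-SVP, gave the barrier at B3LYP-D3(BJ)/def2-SVP to within 1.1 kcal/mol: on a next step of the class computed alike allow for that much. This step's own sum, 16.5 kcal/mol, misses its barrier at B3LYP-D3(BJ)/def2-SVP by 0.2 kcal/mol: within the allowance; without the median added the miss is 7.6 kcal/mol; this step is one of the 153 steps counted.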